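The bonds to be made and broken in `C[c:4]1[n:10][n:5][cH:8][n:9][n:11]1.C1CC([CH:7]=[CH2:3])C1>>C[C@@:4]12[N:10]=[N:5][C@@H:8]([N:9]=[N:11]1)[CH2:3][C@H:7]2C1CCC1` are read off the labels: C4-C7 and C8-C3 form, nothing in either molecule breaks, and every other change is a change of bond order. The step drawn here, read from left to right, is a Diels-Alder reaction of an azine with an alkene.

The azine is a methyltetrazine, a six-membered ring of four nitrogen atoms and two carbon atoms. Around the ring run C4, N10, N5, C8, N9 and N11, so the two carbon atoms stand opposite each other and the nitrogen atoms make up two adjacent pairs, N10 with N5 and N9 with N11. C4 bears the methyl group and C8 bears a hydrogen atom. The alkene is vinylcyclobutane: C7 is its internal carbon, with one hydrogen atom and the cyclobutyl ring, and C3 is the methylene end. The four-membered ring carries no reacting atom. C4 pairs with C7, and C8 pairs with C3. Within the azine ring, C4-N11, C4-N10, N9-C8 and N5-C8 each drops to a single bond, while N11-N9 and N10-N5 each rises to a double bond. In the alkene, C7-C3 drops to a single bond.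

New in the product is a bicyclic frame: C4 and C8 are bridgeheads joined through three two-atom bridges, two of them nitrogen-nitrogen double bonds and one the C7-C3 link. C4 now bears its methyl group and C8 its hydrogen atom on saturated centres, and C7, with the cyclobutyl ring, stands next to C4.

Counted from the separated molecules: electronic energies, gas phase, geometries from B3LYP-D3(BJ)/def2-SVP throughout. This step's barrier is 8.6 kcal/mol at B3LYP-D3(BJ)/def2-SVP and 12.5 kcal/mol at B3LYP-D3(BJ)/def2-TZVP: it moves by +3.9 kcal/mol. That move has a median of +4.3 kcal/mol in its class (221 steps computed alike) and runs from +3.6 kcal/mol to +5.5 kcal/mol in eight of ten: this step lies inside that span. The barrier at B3LYP-D3(BJ)/def2-SVP with the class's median added came within 1.2 kcal/mol of the barrier at B3LYP-D3(BJ)/def2-TZVP in eight of ten or more of these steps: allow for as much on a next step of the class. For this step too the sum came within the allowance: 12.9 kcal/mol, 0.4 kcal/mol from its barrier at B3LYP-D3(BJ)/def2-TZVP.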